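How far does the barrier of this ring closure depend on the level of theory I choose?

Let us start with the drawing: `C[C:2]#[N+:7][N-:6]/[CH:4]=[N:1]/c1cccc(Cl)c1>>C[c:2]1[n:7][n:6][cH:4][n:1]1-c1cccc(Cl)c1`. C2 sits at one end of the open chain and carries a methyl group. N1 sits at the other end and carries a benzene ring with chlorine meta to the nitrogen. C4, next to N1, carries one hydrogen. Between C2 and C4 stand N7, with a formal positive charge, and N6, with a formal negative charge. The one bond that forms is C2-N1. As it closes, C2-N7 drops from a triple to a double bond, C4-N1 drops to a single bond and N6-C4 rises to a double bond. The product holds a five-membered ring.

As drawn, from left to right, this step is a ring closure of an N-imidoyl nitrile imine to a 4H-1,2,4-triazole.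

The saddle point and the minima on both sides were optimised at B3LYP-D3(BJ)/def2-SVP, and every other level here is a single point on those structures. Two questions are open. How high is the barrier at each level? And how far does each level lie from the one that produced the structures?

What follows is electronic energy at B3LYP-D3(BJ)/def2-SVP in the gas phase, with each barrier counted from the reactant at its lowest located minimum, wherever nothing else is named. The closure of C2-N1 faces a barrier of 6.1 kcal/mol in electronic energy above the reactant at its lowest located minimum at B3LYP-D3(BJ)/def2-SVP in the gas phase. Keep the functional, take another basis set, and the calculation shows a barrier of 5.1 kcal/mol in electronic energy above the reactant at its lowest located minimum at B3LYP-D3(BJ)/6-31G(d)//B3LYP-D3(BJ)/def2-SVP in the gas phase. The next single point brings a barrier of 6.4 kcal/mol in electronic energy above the reactant at its lowest located minimum at M06-2X/6-311+G(d,p)//B3LYP-D3(BJ)/def2-SVP in the gas phase. The last two levels share one functional, and the first of them brings a barrier of 6.1 kcal/mol in electronic energy above the reactant at its lowest located minimum at ωB97X-D/def2-SVP//B3LYP-D3(BJ)/def2-SVP in the gas phase. The second of them brings a barrier of 6.0 kcal/mol in electronic energy above the reactant at its lowest located minimum at ωB97X-D/def2-TZVP//B3LYP-D3(BJ)/def2-SVP in the gas phase.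

Now the whole step, from open chain to ring, in the same order of levels. It comes with a reaction energy that comes to -47.9 kcal/mol in electronic energy between the reactant and the product, each at its lowest located minimum at B3LYP-D3(BJ)/def2-SVP in the gas phase. Next stands a reaction energy that comes to -50.1 kcal/mol in electronic energy between the reactant and the product, each at its lowest located minimum at B3LYP-D3(BJ)/6-31G(d)//B3LYP-D3(BJ)/def2-SVP in the gas phase. Then comes a reaction energy that comes to -52.6 kcal/mol in electronic energy between the reactant and the product, each at its lowest located minimum at M06-2X/6-311+G(d,p)//B3LYP-D3(BJ)/def2-SVP in the gas phase. The pair with the shared functional has a reaction energy that comes to -54.8 kcal/mol in electronic energy between the reactant and the product, each at its lowest located minimum at ωB97X-D/def2-SVP//B3LYP-D3(BJ)/def2-SVP in the gas phase. Its second member has a reaction energy that comes to -53.8 kcal/mol in electronic energy between the reactant and the product, each at its lowest located minimum at ωB97X-D/def2-TZVP//B3LYP-D3(BJ)/def2-SVP in the gas phase.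

Back to the barrier, with each single point set beside the level of the structures. With B3LYP-D3(BJ)/def2-SVP as the reference, B3LYP-D3(BJ)/6-31G(d)//B3LYP-D3(BJ)/def2-SVP moves the barrier, counted from the reactant at its lowest located minimum, by no more than 1.0 kcal/mol, in electronic energy in the gas phase: the two values count as about the same. Next in the row, with B3LYP-D3(BJ)/def2-SVP as the reference, M06-2X/6-311+G(d,p)//B3LYP-D3(BJ)/def2-SVP moves the barrier, counted from the reactant at its lowest located minimum, by no more than 0.3 kcal/mol, in electronic energy in the gas phase: the two values count as about the same. For the first of the pair, from B3LYP-D3(BJ)/def2-SVP to ωB97X-D/def2-SVP//B3LYP-D3(BJ)/def2-SVP the barrier, counted from the reactant at its lowest located minimum, moves by 0.0 kcal/mol: the two values count as about the same; both barriers are in electronic energy in the gas phase. And for the second, with B3LYP-D3(BJ)/def2-SVP as the reference, ωB97X-D/def2-TZVP//B3LYP-D3(BJ)/def2-SVP moves the barrier, counted from the reactant at its lowest located minimum, by no more than 0.1 kcal/mol, in electronic energy in the gas phase: the two values count as about the same.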